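`CC/[CH:2]=[S+:1]/[O-:6].CC(C)(C)[C:7]#[CH:5]`

In the first molecule, C2 carries an ethyl group and one hydrogen and is doubly bonded to S1, which in turn carries O6; the drawing places a formal positive charge on S1 and a formal negative charge on O6. In the second molecule, C7 bears a tert-butyl group, while the terminal carbon C5 bears a hydrogen. The reaction as drawn is `CC/[CH:2]=[S+:1]/[O-:6].CC(C)(C)[C:7]#[CH:5]>>CC[C@@H:2]1[S:1][O:6][C:7](C(C)(C)C)=[CH:5]1`. As drawn, from left to right, this step is a 1,3-dipolar cycloaddition of a sulfine (a thiocarbonyl oxide) to an alkyne. This sulfine has two forms, and this step starts from the one with the larger group on carbon across from the oxygen; its barrier and reaction energy count from that form alone. Two bonds form: C2-C5 joins the ethyl-bearing carbon to the terminal alkyne carbon, and O6-C7 joins the oxygen to the tert-butyl-bearing carbon. The product contains a ring of five atoms, namely S1, C2, C5, C7 and O6. C2-S1 drops to a single bond, and C5-C7, drawn triple on the left, is drawn double on the right. At the saddle point the reacting atoms form a ring of five atoms.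

How high does that saddle point stand, what is the energy of the whole step, and how far do these two numbers differ from level to level? The saddle point and the minima on both sides were optimised at B3LYP-D3(BJ)/def2-SVP in gas phase, and each further level is a single point on those structures. Unless something else is named, an energy here is an electronic energy at B3LYP-D3(BJ)/def2-SVP in the gas phase and a barrier is counted from the separated molecules. The step has a barrier that comes to 8.4 kcal/mol above the separated molecules, in electronic energy at B3LYP-D3(BJ)/def2-SVP in the gas phase. For the whole step the calculation gives a reaction energy that comes to -67.8 kcal/mol between the separate, relaxed molecules of the two sides, in electronic energy at B3LYP-D3(BJ)/def2-SVP in the gas phase.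

What happens when the basis set alone is replaced? On the same geometries, B3LYP-D3(BJ)/6-31G(d) yields a barrier that comes to 8.5 kcal/mol above the separated molecules, in electronic energy at B3LYP-D3(BJ)/6-31G(d)//B3LYP-D3(BJ)/def2-SVP in the gas phase. Beside it stands a reaction energy that comes to -65.8 kcal/mol between the separate, relaxed molecules of the two sides, in electronic energy at B3LYP-D3(BJ)/6-31G(d)//B3LYP-D3(BJ)/def2-SVP in the gas phase. From B3LYP-D3(BJ)/def2-SVP to B3LYP-D3(BJ)/6-31G(d)//B3LYP-D3(BJ)/def2-SVP the barrier, counted from the separated molecules, moves by 0.1 kcal/mol: the two values count as about the same; both barriers are in electronic energy in the gas phase.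

The same basis set serves the next two levels. What does B3LYP/6-31G(d) give? On the same geometries it yields a barrier that comes to 16.8 kcal/mol above the separated molecules, in electronic energy at B3LYP/6-31G(d)//B3LYP-D3(BJ)/def2-SVP in the gas phase. For the two sides there is a reaction energy that comes to -57.3 kcal/mol between the separate, relaxed molecules of the two sides, in electronic energy at B3LYP/6-31G(d)//B3LYP-D3(BJ)/def2-SVP in the gas phase. From B3LYP-D3(BJ)/def2-SVP to B3LYP/6-31G(d)//B3LYP-D3(BJ)/def2-SVP the barrier, counted from the separated molecules, rises by 8.4 kcal/mol; both barriers are in electronic energy in the gas phase.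

And M06-2X/6-31G(d)? The saddle point then comes out with a barrier that comes to 12.0 kcal/mol above the separated molecules, in electronic energy at M06-2X/6-31G(d)//B3LYP-D3(BJ)/def2-SVP in the gas phase. The step as a whole carries a reaction energy that comes to -71.5 kcal/mol between the separate, relaxed molecules of the two sides, in electronic energy at M06-2X/6-31G(d)//B3LYP-D3(BJ)/def2-SVP in the gas phase. From B3LYP-D3(BJ)/def2-SVP to M06-2X/6-31G(d)//B3LYP-D3(BJ)/def2-SVP the barrier, counted from the separated molecules, rises by 3.6 kcal/mol; both barriers are in electronic energy in the gas phase.

Two levels with other basis sets remain. What does ωB97X-D/6-311+G(d,p) give for the same structures? On those geometries it yields a barrier that comes to 16.8 kcal/mol above the separated molecules, in electronic energy at ωB97X-D/6-311+G(d,p)//B3LYP-D3(BJ)/def2-SVP in the gas phase. Next to it stands a reaction energy that comes to -62.3 kcal/mol between the separate, relaxed molecules of the two sides, in electronic energy at ωB97X-D/6-311+G(d,p)//B3LYP-D3(BJ)/def2-SVP in the gas phase. From B3LYP-D3(BJ)/def2-SVP to ωB97X-D/6-311+G(d,p)//B3LYP-D3(BJ)/def2-SVP the barrier, counted from the separated molecules, rises by 8.4 kcal/mol; both barriers are in electronic energy in the gas phase.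

What are the two numbers of ωB97M-V/def2-TZVP, the end of this series? The saddle point has a barrier that comes to 19.6 kcal/mol above the separated molecules, in electronic energy at ωB97M-V/def2-TZVP//B3LYP-D3(BJ)/def2-SVP in the gas phase. The whole step carries a reaction energy that comes to -54.5 kcal/mol between the separate, relaxed molecules of the two sides, in electronic energy at ωB97M-V/def2-TZVP//B3LYP-D3(BJ)/def2-SVP in the gas phase. From B3LYP-D3(BJ)/def2-SVP to ωB97M-V/def2-TZVP//B3LYP-D3(BJ)/def2-SVP the barrier, counted from the separated molecules, rises by 11.2 kcal/mol; both barriers are in electronic energy in the gas phase.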